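I start at the reactant end of the path, where every bond is still as drawn. The starting material is `C/[CH:4]=[C:1](/C)[CH:5]=[C:3](N)N`, an open chain of four reacting carbons. C4 carries a methyl group and a hydrogen and is double-bonded to C1. C1 carries its own methyl group and is joined by a single bond to C5. C5 has one hydrogen and is double-bonded to C3, the carbon that holds both amino groups. The product is `C[CH:4]1[C:3](N)(N)[CH:5]=[C:1]1C`, a ring of four carbons with one double bond in it.

Reading one drawing against the other gives the list of changes. C3-C4 forms, and it is the bond that closes the ring. C3-C5 drops to a single bond. C1-C5 rises to a double bond. C1-C4 drops to a single bond. So one new bond is made between the two ends of the chain and the double bonds trade places with the single bond between them. In the transition state the reacting atoms form a ring of four.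

What I want to know as somebody who makes things is plain. How close are C3 and C4 at the points along the way? How high is the energy there? Where on the path does the top sit, and do the four changes come in one go or in pieces? And how high is the top?

Two conventions come in here. On the bonding side, by bond order is meant the Wiberg bond order in the IAO basis, by charge the IAO charge. On the energy side, the level is B3LYP-D3(BJ)/def2-SVP in the gas phase and the energies are given in electronic energy, unless something else is named; a barrier is counted from the minimum at the reactant end of the path.

The thing to look at near the start of the stretch is the gap between the two chain ends: the calculation gives that at 5% of the stretch of the path in which the bonds change the electronic energy at B3LYP-D3(BJ)/def2-SVP in the gas phase is 33.4 kcal/mol above the minimum at the reactant end of the path, with C3-C4 at 2.63 Å (bond order 0.11).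

Next comes the question of where the top lies, and the calculation places it plainly: the transition state lies at 50% of the stretch of the path in which the bonds change. As for its character, judged by how far the bond changes have come, the transition state is central. On the matter of sequence, along the path the bonds change in one stage.

Past the top, the ring-closing bond is again the one to watch. In the calculation, at 75% of the stretch of the path in which the bonds change the electronic energy at B3LYP-D3(BJ)/def2-SVP in the gas phase is 40.0 kcal/mol above the minimum at the reactant end of the path, with C3-C4 at 1.95 Å (bond order 0.71).

That leaves the height of the top itself. For the ring closure the calculation gives a barrier of 46.7 kcal/mol in electronic energy above the minimum at the reactant end of the path at B3LYP-D3(BJ)/def2-SVP in the gas phase. With the second method on the same geometry it gives a barrier of 48.1 kcal/mol in electronic energy above the minimum at the reactant end of the path at ωB97M-V/def2-TZVP//B3LYP-D3(BJ)/def2-SVP in the gas phase.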